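The bonds that have to be made in `C/[CH:6]=[CH:8]/[CH:7]=[CH:1]/C.CC(=O)[C:3]#[CH:2]>>CC(=O)[C:3]1=[CH:2][C@@H:6](C)[CH:8]=[CH:7][C@H:1]1C` are C6-C2 and C1-C3. As drawn, from left to right, this step is a Diels-Alder reaction with an alkyne as the dienophile. Turning an acyl group about its bond to the alkyne carbon can give more than one saddle point, and only one of them is given here, so its barrier is not shown to be the lowest; in a check of twelve reactions of ester and ketone alkynes (b3lyp-d3bj with def2-svp, three starts each, one group turned) two or three were found, the next about as high as the lowest on ten. On the left stands `C/[CH:6]=[CH:8]/[CH:7]=[CH:1]/C`, an open-chain diene of six carbons, whose double bonds C6-C8 and C7-C1 are both drawn trans and are joined through the single bond C8-C7. Its end atoms C6 and C1 each carry one hydrogen and one methyl group. Beside it stands `[CH:2]#[C:3]C(C)=O`, a ketone whose triple bond C2-C3 has a hydrogen on C2 and the acetyl group on C3. Every connection drawn on the left remains on the right, and what is gone is multiple bonding. C6-C8 drops to a single bond, as does C7-C1, while C8-C7 rises to a double bond. C2-C3, triple on the left, is drawn double on the right. The product `CC(=O)[C:3]1=[CH:2][C@@H:6](C)[CH:8]=[CH:7][C@H:1]1C` is a ring of six carbons, running C3, C2, C6, C8, C7, C1 and back to C3, with its double bonds at C2-C3 and C8-C7. C1 and C6, which flank the C2-C3 double bond, are stereocentres in this ring.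

By reaction energy is meant the difference between the separate, relaxed molecules of the two sides; both levels are run on one set of geometries, from B3LYP-D3(BJ)/def2-SVP; electronic energies in the gas phase are used throughout. For this step the calculation gives a reaction energy of -56.6 kcal/mol at B3LYP/def2-SVP and of -66.4 kcal/mol at B3LYP-D3(BJ)/def2-SVP, a shift of -9.8 kcal/mol. Over 393 counted steps of this class, the same change of level shifts the reaction energy by -9.3 kcal/mol in the median, by -11.8 kcal/mol to -7.0 kcal/mol in eight of ten; among those counted, this step lies inside that span. With a further step of this class in hand, the reaction energy at B3LYP-D3(BJ)/def2-SVP is estimated as the one at B3LYP/def2-SVP less 9.3 kcal/mol, allowing 2.5 kcal/mol, that span's farthest reach from its median; the margin is on the shift between the two levels alone, not on how accurate either level is. On this step: -56.6 kcal/mol less 9.3 kcal/mol gives -65.9 kcal/mol, where B3LYP-D3(BJ)/def2-SVP gives -66.4 kcal/mol; the two values lie 0.5 kcal/mol apart, inside the margin; taken over unchanged, the value at B3LYP/def2-SVP would lie 9.8 kcal/mol from the one at B3LYP-D3(BJ)/def2-SVP.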